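The reactant end of the path holds one molecule, `C[S@:2](=[O:9])[CH2:3][CH2:8]c1ccncc1`, and the step as drawn is `C[S@:2](=[O:9])[CH2:3][CH2:8]c1ccncc1>>C[S:2][OH:9].c1cc([CH:8]=[CH2:3])ccn1`. S2 carries a methyl group, O9 and C3, and the reactant drawing marks it as a stereocentre. C3 is a methylene carbon joined to S2 and to C8. C8 is a second methylene carbon, and it carries H8, one further hydrogen and the pyridine ring. Read across the arrow, one bond forms and two break: H8-O9 forms, while H8-C8 and C3-S2 break. C8-C3 rises to a double bond, and S2-O9 drops to a single bond. The right side of the arrow holds two molecules: `C[S:2][OH:9]`, in which S2 keeps its methyl group and O9 carries the former H8, and `[CH2:3]=[CH:8]c1ccncc1`, in which the pyridine ring carries the new two-carbon unit of C8 and C3. As drawn, from left to right, this step is a sulfoxide syn elimination.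

Three matters are open: the height of the climb, the place of the transition state on the path, and the order in which H8-O9 and H8-C8 change. For the account of the bonds, bond orders are Wiberg bond orders in the IAO basis and charges are IAO charges. For the energies, barriers are counted from the minimum at the reactant end of the path; unless something else is named they are given in electronic energy, in the gas phase, at B3LYP-D3(BJ)/def2-SVP. The three distances to follow from the reactant side are H8-O9, H8-C8 and C3-S2. 3% into the stretch of the path in which the bonds change, the electronic energy at B3LYP-D3(BJ)/def2-SVP in the gas phase stands at 5.3 kcal/mol above the minimum at the reactant end of the path; H8-O9 is 1.94 Å long (bond order 0.06), H8-C8 is 1.11 Å long (0.86), C3-S2 is 1.96 Å long (0.80).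

Where does the transition state lie? The transition state lies at 40% of the stretch of the path in which the bonds change. In the calculation the climb to that saddle point comes out as a barrier of 21.0 kcal/mol in electronic energy above the minimum at the reactant end of the path at B3LYP-D3(BJ)/def2-SVP in the gas phase, and as a barrier of 31.3 kcal/mol in electronic energy above the minimum at the reactant end of the path at ωB97M-V/def2-TZVP//B3LYP-D3(BJ)/def2-SVP in the gas phase. How far have the three bonds come there, by bond order? The three forming and breaking bonds have made 49% of their change in bond order at the transition state, on average: by that measure (under 40% early, over 60% late) it is central; where it lies on the way, in per cent of the stretch, is another measure.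

Do H8-C8 and H8-O9 change together or one after the other? Along the path H8-C8 and H8-O9 change together. The path has a single stage. Where on the stretch does each bond reach the midpoint of its change? H8-O9 reaches half of its change at 40% of the stretch of the path in which the bonds change, H8-C8 reaches half of its change at 40% of that stretch, and C3-S2 reaches half of its change at 44% of that stretch. Which of H8-C8 and H8-O9 has come further at the transition state? At the transition state, H8-C8 and H8-O9 are about equally far along.

At the summit the atoms to look at are H8 with its two partners C8 and O9, and then S2 with C3. 40% into the stretch of the path in which the bonds change, the electronic energy at B3LYP-D3(BJ)/def2-SVP in the gas phase stands at 21.0 kcal/mol above the minimum at the reactant end of the path; H8-O9 is 1.25 Å long (bond order 0.44), H8-C8 is 1.37 Å long (0.43), C3-S2 is 2.29 Å long (0.50). The point at 40% of that stretch is not the path's end: its energy stands 19.5 kcal/mol above the minimum at the product end of the path. The calculation gives a 1.5 kcal/mol reaction energy in electronic energy between the minima at the two ends of the path at B3LYP-D3(BJ)/def2-SVP in the gas phase. Oxidised sulfur needs a larger basis than def2-SVP. B3LYP-D3(BJ)/def2-SVP puts this step's reaction energy too low: on the same geometries ωB97M-V/def2-TZVP gives +11.1 kcal/mol.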